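What is on the page in the step `C/[CH:1]=[CH:8]/[CH:7]=[CH:9]/Cl.Clc1ccccc1[CH:2]=[O:6]>>C[C@H:1]1[CH:8]=[CH:7][C@@H:9](Cl)[C@H:2](c2ccccc2Cl)[O:6]1`, and what has to be known about it? The forecaster thought that the two new bonds would close the ring but would form very unequally. The step drawn here, read from left to right, is a hetero-Diels-Alder reaction of a diene with a heterodienophile. Partner A is `C/[CH:1]=[CH:8]/[CH:7]=[CH:9]/Cl`, which bears C1, C7, C8 and C9, and partner B is `[O:6]=[CH:2]c1ccccc1Cl`, which bears C2 and O6. The drawing shows a chlorine on C9 and a methyl group on C1, while C2 bears a chlorinated aromatic ring and is joined to O6 by a double bond. Two bonds must form, C9-C2 and C1-O6, and these close a ring of six atoms: C1, C8, C7, C9, C2 and O6. C7-C8 rises to a double bond. C9-C7, C8-C1 and C2-O6 each drop to a single bond.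

The forecaster reasoned that a carbonyl carbon would be far more electrophilic than its oxygen would be nucleophilic toward a neutral diene. It reasoned that the chlorine on C9 would push electron density onto that carbon (probably a mistake, since chlorine on balance draws density from the carbon that bears it), so that C9-C2 should run well ahead of C1-O6. The forecaster expected the carbon-carbon bond to be partly made at the transition state and the carbon-oxygen bond to be still long. An uncatalysed addition of an aldehyde to an unactivated diene should be slow. The forecaster reasoned that the aromatic ring on C2 would lose its conjugation with the carbonyl group and that no Lewis acid would be there to polarize that group. The forecaster concluded that a made carbon end and a distant oxygen end would give a central transition state.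

Each of these items now needs its number. Has the search reached a true saddle point? The optimised structure has a single imaginary frequency of 503i cm-1. How long is the carbon-carbon contact there, measured against the finished bond? The product has C9-C2 at 1.54 Å at the product end of the path, and the saddle point has C9-C2 at 2.13 Å at the transition state. The forecast of 2.08 Å for C9-C2 is 0.05 Å shorter than the calculated value and counts as a hit. The same question goes to the oxygen end. The product has C1-O6 at 1.42 Å at the product end of the path, and the saddle point has C1-O6 at 1.92 Å at the transition state. The forecast of 2.50 Å for C1-O6 is 0.58 Å longer than the calculated value.

Lengths alone leave open how far the electrons have moved, so a second measure is needed. By bond order is meant the Wiberg bond order in the IAO basis, at B3LYP-D3(BJ)/def2-SVP. The saddle point carries a C9-C2 bond order of 0.42 at the transition state and a C1-O6 bond order of 0.42. It thus does not bear out the guess that C9-C2 would run well ahead: the two bonds form more evenly than forecast. Along the carbon chain of partner A it carries a C7-C8 bond order of 1.48, a C9-C7 bond order of 1.36 and a C8-C1 bond order of 1.35. The carbonyl unit of partner B has a C2-O6 bond order of 1.38. The two forming bonds have made 44% of their change in bond order on average. As for the look of the saddle point, the blind forecast that the transition state would be central holds: this is a central transition state.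

What remains is the energy, and its terms have to be fixed before any value means anything. What follows is electronic energy at ωB97M-V/def2-TZVP on geometries from B3LYP-D3(BJ)/def2-SVP in the gas phase, with each barrier counted from the separated molecules, wherever nothing else is named. The path computed for this step runs through the exo saddle point, though the endo one is lower in energy. Which pair of orbitals lies closest across the two partners? The gap from the HOMO of partner A to the LUMO of partner B at B3LYP-D3(BJ)/def2-SVP, 4.0 eV, is smaller than the gap from the HOMO of partner B to the LUMO of partner A at B3LYP-D3(BJ)/def2-SVP, 6.2 eV. What does bending the partners cost, and what does their contact return? The 29.1 kcal/mol of electronic energy to distort partner A, the 11.8 kcal/mol of electronic energy to distort partner B and the electronic interaction energy of -22.3 kcal/mol between them add up to the barrier of 18.6 kcal/mol in electronic energy above the separated molecules at B3LYP-D3(BJ)/def2-SVP in the gas phase. Does the closed ring lie beneath the starting molecules? The calculation arrives at a reaction energy of -25.8 kcal/mol at ωB97M-V/def2-TZVP//B3LYP-D3(BJ)/def2-SVP in the gas phase, in electronic energy, between the separate, relaxed molecules of the two sides. Does a surrounding medium move the barrier? Going from the gas phase to the SMD (solvation model based on density) continuum model of toluene at B3LYP-D3(BJ)/def2-SVP, in electronic energy, raises the barrier, counted from the separated molecules, by 1.3 kcal/mol. Going from the gas phase to the SMD (solvation model based on density) continuum model of acetonitrile at B3LYP-D3(BJ)/def2-SVP, in electronic energy, moves the barrier, counted from the separated molecules, by 1.0 kcal/mol: the two values count as about the same. How high is the barrier itself, and how much depends on the method chosen? Keeping the structures of the saddle point and of the minima on both sides as B3LYP-D3(BJ)/def2-SVP gave them, the barrier in electronic energy above the separated molecules in the gas phase is 18.6 kcal/mol at B3LYP-D3(BJ)/def2-SVP, 22.1 kcal/mol at M06-2X/6-311+G(d,p), 17.0 kcal/mol at PBE0-D3(BJ)/def2-SVP, 27.3 kcal/mol at ωB97X-D/def2-TZVP and 24.1 kcal/mol at ωB97M-V/def2-TZVP. The blind forecast of 31.0 kcal/mol for the barrier in electronic energy above the separated molecules at ωB97M-V/def2-TZVP//B3LYP-D3(BJ)/def2-SVP in the gas phase lies 6.9 kcal/mol over the calculated value.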